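The forecaster thought at once that the product side would be costly. The starting molecule is `C/[C:3](C[C:7](=O)[OH:9])=[N:5]\N`, a chain in which the carboxyl carbon C7 is separated by one methylene group from C3, the carbon doubly bonded to N5. The product is `C[C@@:3]1([N:5](N)[OH:9])C[C:7]1=O`, where C3, the methylene carbon and C7 make a ring of three atoms and N5 carries the hydroxyl group.

What has to happen at the bonds? C7-C3 forms and closes the small ring. C7-O9 breaks, so the hydroxyl group leaves the carboxyl carbon. O9-N5 forms, and C3-N5 drops to a single bond. The four reacting atoms C7, C3, N5 and O9 make up a ring of four atoms at the transition state.

How high should the barrier be? The forecaster reasoned that the small ring with a ketone in it would cost energy. It reasoned that giving up the carboxyl group would cost energy as well. The forecaster argued that a strong carbon-oxygen bond would be traded for a weak oxygen-nitrogen bond. In the forecaster's view the methyl group on C3 and the amino group on N5 could not offset these costs. A very high barrier was therefore expected.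

Where on the path should the transition state lie? The forecaster reasoned that a reaction so costly in energy should have a transition state resembling the product. It expected the new carbon-carbon bond to be advanced but still stretched beyond its ring value, and it expected the oxygen-nitrogen bond to be still elongated.

What geometry does the saddle point have? The calculation gives 1.56 Å for C7-C3 and 1.92 Å for O9-N5 and 1.89 Å for C7-O9 at the transition state. At the far end the calculation finds a C7-C3 distance of 1.49 Å at the product end of the path and an O9-N5 distance of 1.45 Å. The departing bond starts from a C7-O9 distance of 1.33 Å at the reactant end of the path. The saddle point has a single imaginary frequency of 467i cm-1.

How far have the bonds changed? In what follows, charges are IAO charges and bond orders are Wiberg bond orders in the IAO basis. According to the calculation, C7-C3 has made 84% of its change in bond order at the transition state, while O9-N5 has made 46% of its change in bond order. For the bond to the hydroxyl oxygen, C7-O9 has made 67% of its change in bond order. The former double bond stands at a C3-N5 bond order of 1.04. As for the course of events, the path has a single stage, and along the path C7-C3 changes before O9-N5.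

What does the climb cost? On the convention for energies: what follows is electronic energy at B3LYP-D3(BJ)/def2-SVP in the gas phase wherever nothing else is named, with each barrier counted from the minimum at the reactant end of the path. The calculation gives a 105.8 kcal/mol barrier in electronic energy above the minimum at the reactant end of the path at B3LYP-D3(BJ)/def2-SVP in the gas phase. Across the whole step it gives a reaction energy of 85.7 kcal/mol in electronic energy between the minima at the two ends of the path at B3LYP-D3(BJ)/def2-SVP in the gas phase.

Now the guesses, one at a time. On the height: the blind forecast of 68.0 kcal/mol for the barrier in electronic energy above the minimum at the reactant end of the path at B3LYP-D3(BJ)/def2-SVP in the gas phase came out 37.8 kcal/mol too low. On the place of the saddle point: the blind forecast that the transition state would be late holds: the transition state is late. On the ring-closing bond: the blind forecast of 1.85 Å for C7-C3 at the transition state came out 0.29 Å too long. On the bond from the hydroxyl oxygen to nitrogen: the forecast of 1.90 Å for O9-N5 came out 0.02 Å too short, which counts as a hit.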